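A: Begin with what the forecaster could see. It had the drawn structures, `CN(C)C(N)C(O)O` on one side and `CN(C)C(N)C(=O)O` with `[H][H]` on the other, the bonds that change, the level and the medium. It had no energy, no length and no bond order from the calculation.

B: And the bonds, as drawn?

A: With labels the step is `CN(C)C(N)[CH:3](O)[OH:8]>>CN(C)C(N)[C:3](O)=[O:8].[H][H]`. H8-H3 forms. C3-H3 breaks and O8-H8 breaks. C3-O8 rises to a double bond. The second hydroxyl group on C3 and the neighbouring carbon with its amino and dimethylamino groups keep all their bonds.

B: What did the forecaster make of that?

A: The forecaster reasoned that two strong bonds to hydrogen would have to break in one motion inside a small ring of reacting atoms. It expected poor overlap along the new contact between the two hydrogens, and it expected an expensive climb for that reason. The forecaster thought that the second hydroxyl group and the nitrogen-bearing carbon would feed electron density into the developing carbonyl. It also reasoned that an acidic hydroxyl hydrogen would pair with a somewhat hydridic hydrogen on carbon. Both effects, it argued, should bring the barrier down somewhat from that of a plain alcohol.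

B: And the geometry?

A: The forecaster judged the bond from carbon to hydrogen to be the harder one to break and expected it to be stretched further at the saddle point than the bond from oxygen to hydrogen. With both breaking bonds pictured as partly gone, the forecaster concluded that the saddle point would lie midway along the path.

B: Then the optimised structures. Where does C3-H3 start, and where does it stand at the saddle point?

A: The reacting atoms form a ring of four atoms there. The optimised geometries have a C3-H3 distance of 1.12 Å at the reactant end of the path and a C3-H3 distance of 1.71 Å at the transition state. The forecast of 1.48 Å for C3-H3 was 0.23 Å too short.

B: The hydroxyl bond next.

A: For that bond the calculation finds an O8-H8 distance of 0.98 Å at the reactant end of the path and an O8-H8 distance of 1.23 Å at the transition state. On this length, the forecast of 1.30 Å for O8-H8 was 0.07 Å too long, which counts as a hit.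

B: What of the two hydrogens themselves?

A: The saddle point shows an H8-H3 distance of 1.11 Å, and the path ends with an H8-H3 distance of 0.76 Å at the product end of the path. The motion across the top has a single imaginary frequency of 2381i cm-1.

B: How far have the bonds come in terms of bond order? Define the terms before you answer.

A: A word on terms: by bond order is meant the Wiberg bond order in the IAO basis, by charge the IAO charge, at B3LYP-D3(BJ)/def2-SVP. Bond by bond, C3-H3 has covered 70% of the way to its product bond order at the transition state, O8-H8 has covered 55% of the way to its product bond order, and H8-H3 has covered 32% of the way to its product bond order. On average the three forming and breaking bonds stand at 52% of their change in bond order. As to where the saddle point lies, the blind forecast that the transition state would be central holds: the transition state is central.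

B: Does the hydrogen on carbon change its charge?

A: The computed charges give a charge of 0.08 e on H3 at the reactant end of the path and a charge of -0.28 e on H3 at the transition state. For its carbon they give a charge of 0.29 e on C3 at the reactant end of the path and a charge of 0.54 e on C3 at the transition state.

B: Now the energies. State the convention.

A: For the energies, what follows is electronic energy at ωB97M-V/def2-TZVP on geometries from B3LYP-D3(BJ)/def2-SVP in the gas phase wherever nothing else is named, with each barrier counted from the minimum at the reactant end of the path. Between the two ends the calculation gives a reaction energy in electronic energy between the minima at the two ends of the path at ωB97M-V/def2-TZVP//B3LYP-D3(BJ)/def2-SVP in the gas phase that comes to 3.7 kcal/mol.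

B: How high is the climb at the other levels?

A: On the level of the geometries the step has a barrier of 74.0 kcal/mol in electronic energy above the minimum at the reactant end of the path at B3LYP-D3(BJ)/def2-SVP in the gas phase. A second functional yields a barrier of 80.4 kcal/mol in electronic energy above the minimum at the reactant end of the path at M06-2X/def2-TZVP//B3LYP-D3(BJ)/def2-SVP in the gas phase.

B: And at the level that was asked about?

A: There the step comes out with a barrier of 77.5 kcal/mol in electronic energy above the minimum at the reactant end of the path at ωB97M-V/def2-TZVP//B3LYP-D3(BJ)/def2-SVP in the gas phase. The blind forecast of 78.0 kcal/mol for the barrier in electronic energy above the minimum at the reactant end of the path at ωB97M-V/def2-TZVP//B3LYP-D3(BJ)/def2-SVP in the gas phase was 0.5 kcal/mol too high, which counts as a hit.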